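Start with what hangs on the atoms that react. In the ketene `CS[CH:3]=[C:5]=O`, C3 carries a methylthio group and one hydrogen, and a double bond joins it to C5. The sulfur sits directly on C3, with a methyl group on its other side. C5 carries no hydrogen: it has a double bond to C3 on one side and a double bond to its own oxygen on the other. In the aldehyde `Fc1cc(F)cc([CH:2]=[O:7])c1`, C2 carries one hydrogen, a double bond to O7 and a benzene ring. That ring has two fluorine atoms, both meta to the ring carbon that holds C2, and the two ortho positions carry hydrogens.

In this step two bonds form between the molecules: C3-C2, from the sulfur-bearing ketene carbon to the aldehyde carbon, and C5-O7, from the central ketene carbon to the aldehyde oxygen. C3-C5 drops to a single bond, and C2-O7 drops to a single bond. Every atom of both starting molecules ends up in one product.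

The product `CS[C@H:3]1[C:5](=O)[O:7][C@@H:2]1c1cc(F)cc(F)c1` holds a four-membered ring of three carbons and one oxygen. Going round it, the ring runs C3, C5, O7, C2 and back to C3. The methylthio group stays on C3, which now stands in the ring beside C5. C5 keeps the ketene's oxygen as a carbonyl group, and with O7 it makes up an ester linkage inside the ring. The difluorophenyl ring stays on C2, with its two fluorines still meta to the point of attachment. The sulfur group and the aryl group therefore end up on neighbouring ring carbons, C3 and C2. Each of these two carbons keeps its one hydrogen, and each is drawn as a defined stereocentre.

This reaction's class has a card, which rests on 40 reactions of our own computing; each is, as drawn, a [2+2] cycloaddition of a ketene with a carbonyl compound to a beta-lactone, and has a path that joins its two ends; all of them pair a monosubstituted ketene with an aromatic aldehyde. At ωB97M-V/def2-TZVP//B3LYP-D3(BJ)/def2-SVP in the gas phase, all energies are electronic; a barrier counts from the separated molecules. The card's median barrier is 19.0 kcal/mol, and eight of ten of its barriers lie between 12.4 kcal/mol and 24.0 kcal/mol. Tried on its own members, each left out in turn, the median of the others misses the calculated barrier by 3.7 kcal/mol on the mean; 30% of these estimates lie within two kcal/mol. For this reaction the estimate, the median of the other members, is 19.0 kcal/mol. Calculated, the barrier is 20.8 kcal/mol. That lies inside the span of the card's middle eight tenths. The estimate is 1.8 kcal/mol too low; this miss is smaller than the card's mean error, 3.7 kcal/mol. At the saddle point, for C3-C2 eight of ten of the card's reactions have 2.45 Å to 2.60 Å, the card estimates 2.54 Å, and the calculation gives 2.67 Å; for C5-O7 eight of ten of the card's reactions have 1.62 Å to 1.78 Å, the card estimates 1.70 Å, and the calculation gives 1.71 Å. As judged by how far its bonds have changed, the saddle point is early.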